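`C1CC1[C:1](C1CC1)=[O+:7][BH3-:8]`

Two cyclopropyl groups and a doubly bonded oxygen, O7, sit on C1, and O7 carries B8, which bears three hydrogens, H8 among them: `C1CC1[C:1](C1CC1)=[O+:7][BH3-:8]>>C1CC1[CH:1](C1CC1)[O:7][BH2:8]`. The step drawn here, read from left to right, is a hydride shift from boron to carbon in the Lewis adduct of a borane and a carbonyl compound. The reactant `[BH3-:8][O+:7]=[C:1](C1CC1)C1CC1` is the adduct of dicyclopropyl ketone with borane, drawn with a formal positive charge on O7 and a formal negative charge on B8. The product `[BH2:8][O:7][CH:1](C1CC1)C1CC1` is a neutral alkoxyborane, with no formal charge on any atom. H8-C1 is a new bond, and B8-H8 is lost: H8 passes from B8 to C1. C1-O7 drops to a single bond. On the product side, C1 carries the former H8, O7 and the two cyclopropyl groups, and B8 bears two hydrogens beside O7. The geometries come from B3LYP-D3(BJ)/def2-SVP and stay the same at both levels; reaction energies are differences between the reactant and the product, each at its lowest located minimum; the comparison is of electronic energies in the gas phase. The reaction energy of this step is -28.8 kcal/mol at M06-2X/def2-TZVP, -27.6 kcal/mol at ωB97M-V/def2-TZVP, a shift of +1.2 kcal/mol. Among the 253 steps counted for this class, the median shift is +2.2 kcal/mol and eight of ten fall between +1.8 kcal/mol and +2.6 kcal/mol; among those counted, this step lies under that span. Given a further step of the class, add 2.2 kcal/mol to its reaction energy at M06-2X/def2-TZVP to estimate the one at ωB97M-V/def2-TZVP, usually to within 0.4 kcal/mol, as far as that span reaches from the median; the margin is on the shift between the two levels alone, not on how accurate either level is. This step by the rule: -28.8 kcal/mol plus 2.2 kcal/mol comes to -26.6 kcal/mol; the calculation at ωB97M-V/def2-TZVP has -27.6 kcal/mol, a gap of 1.0 kcal/mol, outside the margin.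

How often such an estimate holds was counted on some computed cases of the class; for further cases it may hold less often.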